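`CC(=O)O[C:6](=[CH2:2])[CH2:7][S:1][C:3]#[N:9]>>CC(=O)O[C:6]([CH2:2][N:9]=[C:3]=[S:1])=[CH2:7]`

`O=C[C:6](=[CH2:2])[CH2:7][S:1][C:3]#[N:9]>>O=C[C:6]([CH2:2][N:9]=[C:3]=[S:1])=[CH2:7]`

Read from left to right, both reactions drawn here are of one class: each is a [3,3]-sigmatropic rearrangement of an allylic cyanate or thiocyanate to an isocyanate or isothiocyanate.

The two structures differ in one group, the substituent on C6: the acetoxy member carries an acetoxy group there, bound through its oxygen, and the formyl member carries a formyl group, bound through its carbon. The rest of the two structures is identical. Each reactant is an allylic thiocyanate. C6 is doubly bonded to the methylene end C2 and singly bonded to the methylene carbon C7; C7 carries S1, and S1 carries the cyano group, in which C3 is triply bonded to N9. In both reactions, N9-C2 forms and S1-C7 breaks. C6-C2 drops to a single bond, C7-C6 rises to a double bond, C3-S1 rises to a double bond, and N9-C3 drops to a double bond. At the transition state, the reacting atoms N9, C3, S1, C7, C6 and C2 form a ring of six atoms. The varied group stands on C6, next to C2, the carbon that gains the bond to nitrogen, and next to C7, the carbon that loses the bond to sulfur. Each product is an isothiocyanate attached through N9 to C2, with the varied group still on C6.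

Gaps of 1.0 kcal/mol or less are left uncalled; the numbers compared are electronic energies in the gas phase; both levels use one set of geometries, optimised at B3LYP-D3(BJ)/def2-SVP; a barrier means, for both members, the height above the reactant at its lowest located minimum. For the acetoxy member the barrier at B3LYP/def2-SVP is 22.6 kcal/mol, for the formyl member it is 21.5 kcal/mol: the two lie 1.1 kcal/mol apart, and the formyl member has the lower barrier. At B3LYP-D3(BJ)/def2-SVP the barrier is 22.4 kcal/mol for the acetoxy member and 20.1 kcal/mol for the formyl member, a gap of 2.3 kcal/mol with the formyl member as the lower. The acetoxy member's barrier moves by -0.2 kcal/mol from B3LYP/def2-SVP to B3LYP-D3(BJ)/def2-SVP, the formyl member's by -1.4 kcal/mol; the gap between the two, counted as the formyl member's barrier less the acetoxy member's, changes from -1.1 kcal/mol to -2.3 kcal/mol, by 1.2 kcal/mol. Taking the counted pairs of the class together, 206 pairs of 148 reactions, by size, the median move is 1.5 kcal/mol for a barrier and 0.5 kcal/mol for a gap, and eight gaps of ten move by 1.2 kcal/mol or less; the order that is called at B3LYP/def2-SVP, in 144 pairs, stands at B3LYP-D3(BJ)/def2-SVP in 132, is turned round in none and is too close to call in 12; the count takes in this pair too. If a further pair of this class is in question, carry the gap over from B3LYP/def2-SVP to B3LYP-D3(BJ)/def2-SVP unchanged and allow 1.2 kcal/mol, which covers eight cases of ten; a barrier by itself moves by 1.5 kcal/mol in the median, at least twice as far as a gap (0.5 kcal/mol); how true either level is lies outside these numbers. Worked on this pair: a move of 1.2 kcal/mol, within the allowance of 1.2 kcal/mol; the formyl member has the lower barrier at B3LYP/def2-SVP and at B3LYP-D3(BJ)/def2-SVP alike: the order holds.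

How often such an estimate holds was counted on some computed cases of the class; for further cases it may hold less often.

On the same geometries the more reliable ωB97M-V/def2-TZVP gives barriers of 29.9 kcal/mol for the acetoxy member and 27.9 kcal/mol for the formyl member.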